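Which bonds change between the named atoms of this step, and what does each reacting atom carry on either side of it? In the reactant `C[BH-:9](C)[O+:4]=[CH:6]CC1OCCO1`, boron B9 carries two methyl groups and H9 and is bonded to O4, and the product is `C[B:9](C)[O:4][CH2:6]CC1OCCO1`. As drawn, from left to right, this step is a hydride shift from boron to carbon in the Lewis adduct of a borane and a carbonyl compound. B9 bears the formal negative charge of the reactant and O4 the formal positive charge. C6 is double-bonded to O4 and carries one hydrogen of its own and a methylene group. That methylene group is bonded to the carbon between the two oxygen atoms of a five-membered ring. H9 passes from B9 to C6: the B9-H9 bond breaks and H9-C6 is the new bond. C6-O4 drops to a single bond. In the product, C6 is a methylene carbon with two hydrogens, the former H9 among them, and O4 links it to B9. B9 there has three neighbours, and neither B9 nor O4 carries a formal charge. The structures are the gas-phase ones throughout, and a solvent model is laid on them in single-point calculations; as its zero a barrier has the reactant at its lowest located minimum; the level is B3LYP-D3(BJ)/def2-SVP throughout, and the kind of energy is electronic. This step has a barrier of 14.1 kcal/mol in a conductor-like polarizable continuum model of acetonitrile and one of 14.9 kcal/mol in the SMD (solvation model based on density) continuum model of acetonitrile, and the shift is +0.8 kcal/mol. With 257 steps of this class counted, the same change of model shifts the barrier by +0.6 kcal/mol in the median, and by +0.3 kcal/mol to +0.8 kcal/mol in eight of ten; this step is one of the counted; it lies at the upper edge of that span. Turning to a further step of this class, the barrier in the SMD model of acetonitrile is estimated as the one in the conductor-like model of acetonitrile plus 0.6 kcal/mol; that estimate has a margin of 0.3 kcal/mol, the span's greatest distance from the median; the margin is on the shift alone, not on how true either model is. On the present step 14.1 kcal/mol plus 0.6 kcal/mol comes out at 14.7 kcal/mol; computed in the SMD model of acetonitrile, the barrier is 14.9 kcal/mol; the gap, 0.2 kcal/mol, lies inside the margin; had nothing been added, 0.8 kcal/mol would lie between the two.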